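The question is what happens, bond by bond along the path, in the reaction `C[CH2:8][C:1](=O)[N-:2][Br:9]>>C[CH2:8][N:2]=[C:1]=O.[Br-:9]`, and how high its barrier stands.

C8-N2 has to form, C8-C1 has to break and N2-Br9 has to break. In the reactant `C[CH2:8][C:1](=O)[N-:2][Br:9]`, C1 is a carbonyl carbon bonded to its oxygen, to N2 and to the methylene carbon C8 of the ethyl group. N2 carries the formal negative charge and is bonded to C1 and Br9. In the products, C8 is bonded to N2, C1 keeps its oxygen and holds on to N2, and Br9 stands alone as the bromide ion `[Br-]`, which takes the negative charge with it. C1-N2, drawn single in the reactant, rises to a double bond in `C[CH2:8][N:2]=[C:1]=O`. The ethyl group thus changes its partner from carbon to nitrogen, and the neutral product has no bond left between C8 and C1. The atoms not named here, the methyl carbon and the oxygen, stay bonded as drawn.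

The step drawn here, read from left to right, is a Hofmann rearrangement of an N-haloamide anion to an isocyanate and a halide ion.

The open matters are the place of the transition state, its height and the sequence of the bond changes. Energies are given in electronic energy at B3LYP-D3(BJ)/ma-def2-SVP (with p functions on hydrogen) in a conductor-like polarizable continuum model of water, unless something else is named, and a barrier is counted from the minimum at the reactant end of the path; the geometries were optimised in that medium too. Bond orders are Wiberg bond orders in the IAO basis. The path runs in one stage.

Along it, take C8, N2 and Br9 in the computed structures. 27% into the stretch of the path in which the bonds change, the electronic energy at B3LYP-D3(BJ)/ma-def2-SVP (with p functions on hydrogen) in a conductor-like polarizable continuum model of water stands at 12.2 kcal/mol above the minimum at the reactant end of the path; C8-N2 is 2.21 Å long (bond order 0.12), C8-C1 is 1.61 Å long (0.78), N2-Br9 is 2.44 Å long (0.59).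

Where does the transition state lie? The transition state comes at 41% of the stretch of the path in which the bonds change. Judged by how far the bond changes have come at the transition state, 45% on average (under 40% early, over 60% late), the transition state is central; the per cent of the stretch says where it lies on the way, which is another measure.

How high does the path stand at that transition state? The calculation gives a barrier in electronic energy above the minimum at the reactant end of the path at B3LYP-D3(BJ)/ma-def2-SVP (with p functions on hydrogen) in a conductor-like polarizable continuum model of water that comes to 15.4 kcal/mol. Beside it stands a barrier in electronic energy above the minimum at the reactant end of the path at ωB97M-V/def2-TZVP//B3LYP-D3(BJ)/ma-def2-SVP (with p functions on hydrogen) in a conductor-like polarizable continuum model of water that comes to 18.2 kcal/mol.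

Do N2-Br9 and C8-N2 change together or one after the other? Along the path C8-N2 lags behind N2-Br9. N2-Br9 is half changed at 34% of the stretch of the path in which the bonds change, and C8-N2 is half changed at 57% of that stretch.

What of C8-C1? C8-C1 is half changed at 47% of that stretch.

Look again at the same three bonds, C8-N2, C8-C1 and N2-Br9. 74% into the stretch of the path in which the bonds change, the electronic energy at B3LYP-D3(BJ)/ma-def2-SVP (with p functions on hydrogen) in a conductor-like polarizable continuum model of water stands at 6.5 kcal/mol below the minimum at the reactant end of the path; C8-N2 is 1.75 Å long (bond order 0.70), C8-C1 is 2.02 Å long (0.15), N2-Br9 is 2.95 Å long (0.01).

At 74% of that stretch the path is not yet at its end: the energy there lies 36.9 kcal/mol above the minimum at the product end of the path. For the step as drawn, the calculation returns a -43.4 kcal/mol reaction energy in electronic energy between the minima at the two ends of the path at B3LYP-D3(BJ)/ma-def2-SVP (with p functions on hydrogen) in a conductor-like polarizable continuum model of water.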